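`COC(OC)/[CH:8]=[CH:7]/[O:1][CH2:2][CH:9]=[CH2:5]`

The ring in which the bonds change has six atoms, and in order around it they are C8, C7, O1, C2, C9 and C5, in the shape of a chair at the transition state. Five links of that ring exist in the starting material, and the sixth, between C5 and C8, has to be made.

The starting material is `COC(OC)/[CH:8]=[CH:7]/[O:1][CH2:2][CH:9]=[CH2:5]`, an open-chain ether. O1 carries two carbon arms. On one side stands C7, which bears one hydrogen and is double-bonded to C8. C8 also bears one hydrogen, and its other substituent is a carbon holding two methoxy groups, a dimethyl acetal. On the other side of O1 stands the methylene C2, joined to C9, and C9 is double-bonded to the methylene end C5. C9 bears one hydrogen. The acetal carbon is the one substituent on the ring atoms apart from hydrogen.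

In the reaction, C8-C5 forms and O1-C2 breaks. C7-O1 rises to a double bond, and C2-C9 rises to a double bond. C8-C7 drops to a single bond, and C9-C5 drops to a single bond.

The product is `COC(OC)[C@@H:8]([CH2:5][CH:9]=[CH2:2])[CH:7]=[O:1]`. O1 is now the oxygen of an aldehyde, with C7 as its carbon, and this aldehyde group stands on C8. The former methylene end C5 is now a methylene on C8, and it leads through C9 to C2, the new terminal methylene of a double bond. The acetal stays on C8 with both its methoxy groups. C8 in the product thus carries four different groups: a hydrogen, the aldehyde carbon C7, the acetal carbon and the three-carbon arm that starts at C5. It is a stereocentre, drawn with one configuration.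

For this reaction's class there is a card, counted over 53 reactions that we computed ourselves; as drawn, each is a Claisen-type [3,3]-sigmatropic rearrangement of an allyl vinyl or allyl aryl ether, sulfide or amine, and each has a path that joins its two ends; all of them are computed here along the path that passes through a chair-shaped saddle point, start from a 1-substituted allyl vinyl ether, and vary in the (E) group on the end carbon of the vinyl part. A barrier counts from the minimum at the reactant end of the path; all energies are electronic, at ωB97M-V/def2-TZVP//B3LYP-D3(BJ)/def2-SVP in the gas phase. The card's median barrier is 30.5 kcal/mol, and eight of ten of its barriers lie between 28.3 kcal/mol and 32.2 kcal/mol. The card's test on itself: each member is left out in turn and given the median of the others; the mean absolute error is 1.0 kcal/mol, and 79% of the estimates lie within two kcal/mol. For this reaction the estimate, the median of the other members, is 30.5 kcal/mol. The calculation gives a barrier of 31.1 kcal/mol. This barrier lies inside the span in which eight of ten of the card's barriers lie. The estimate is 0.6 kcal/mol too low; this miss is about as large as the card's mean error, 1.0 kcal/mol. At the saddle point, for C8-C5 eight of ten of the card's reactions have 2.35 Å to 2.40 Å, the card estimates 2.37 Å, and the calculation gives 2.33 Å; for O1-C2 eight of ten of the card's reactions have 1.92 Å to 1.98 Å, the card estimates 1.95 Å, and the calculation gives 1.91 Å. As judged by how far its bonds have changed, the saddle point is central.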